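Notes on one pair: `[CH2:9]=[O+:3][O-:1].CC(=O)OC[CH:8]=[C:2](C)C>>CC(=O)OC[C@@H:8]1[O:1][O:3][CH2:9][C:2]1(C)C` and `[CH2:9]=[O+:3][O-:1].CC(=O)O[CH:8]=[C:2](C)C>>CC(=O)O[C@H:8]1[O:1][O:3][CH2:9][C:2]1(C)C`.

The pair shown is made of two reactions of a single class: each time, from left to right as drawn, a 1,3-dipolar cycloaddition of a carbonyl oxide to an alkene.

The single change: C8 carries an acetoxymethyl group in the acetoxymethyl member and an acetoxy group in the acetoxy member. In the acetoxymethyl member a methylene carbon stands between C8 and the ester oxygen; in the acetoxy member that oxygen is bonded straight to C8.

Left-hand side of each reaction, two molecules: the carbonyl oxide, with C9 double-bonded to the positively charged O3 and O3 bonded to the negatively charged O1, and the alkene, with C8 double-bonded to C2. Right-hand side, one molecule with a five-membered ring. Its ring atoms are C8, O1, O3, C9 and C2, in that order.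

Same bond changes in both reactions: C9-C2 and O1-C8 form, C9-O3 drops to a single bond, C2-C8 drops to a single bond, and the formal charges on O3 and O1 are gone.

The changed group sits directly on an atom whose bonds change, on both sides: on the left on the alkene carbon C8, on the right on the ring carbon C8. On the right-hand side of the acetoxy member C8 bears O1 and the ester oxygen; on that of the acetoxymethyl member it bears O1 and the methylene carbon.

Which member has the lower, that is the more negative, reaction energy is said only for differences above 1.0 kcal/mol; the reaction energies compared are electronic ones, from the single level B3LYP-D3(BJ)/def2-SVP; the same structures, those optimised in the gas phase, are used in both media; right-hand side less left-hand side, taken between the separate, relaxed molecules of the two sides: that is either member's reaction energy.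

In the gas phase the acetoxymethyl member shows a reaction energy of -65.5 kcal/mol, the acetoxy member one of -69.6 kcal/mol: a difference of 4.1 kcal/mol, and the acetoxy member lies lower.

The reaction energies in a conductor-like polarizable continuum model of toluene are -63.5 kcal/mol (the acetoxymethyl member) and -67.6 kcal/mol (the acetoxy member), so that the acetoxy member lies 4.1 kcal/mol lower.

The difference, the acetoxy member's reaction energy less the acetoxymethyl member's, is itself a reaction energy: that of a formal exchange, the acetoxy member's reaction run forwards and the acetoxymethyl member's run backwards.

The step from the gas phase to the conductor-like model of toluene changes the reaction energy of the acetoxymethyl member by +2.0 kcal/mol and that of the acetoxy member by +2.0 kcal/mol; the difference is -4.1 kcal/mol both times: unchanged to the tenth.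

In this class, where 196 pairs of 175 reactions are counted, one reaction energy shifts by 2.3 kcal/mol and a pair's difference by 0.3 kcal/mol (median sizes); in eight pairs out of ten the difference changes by 0.6 kcal/mol at most; ranking is possible in the gas phase for 136 pairs: in the conductor-like model of toluene the ranking comes out the same in 130, opposite in none, too close to call in 6; this pair was itself counted for the class.

If a further pair from the class is to be judged, take the difference in the conductor-like model of toluene to be its value in the gas phase: within 0.6 kcal/mol of that value eight times out of ten; the ranking is kept in 130 of 136 ranked pairs; one reaction energy alone shifts by 2.3 kcal/mol in the median, at least double the 0.3 kcal/mol of a difference; whether the continuum model is right in itself, these counts do not say.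

The rule holds exactly here: the difference is the same to the tenth at both settings; the acetoxy member stays the lower member, in the gas phase and in the conductor-like model of toluene.

How often such an estimate holds was counted on some computed cases of the class; for further cases it may hold less often.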